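Which bonds have to be made and which broken? Take the bromo member as drawn, `O=C1CC[N+:8](=[CH2:3])[N-:6]1.C[C:1]#[C:9]Br>>C[C:1]1=[C:9](Br)[N:6]2C(=O)CC[N:8]2[CH2:3]1`. Two bonds form, C3-C1 and N6-C9, and the drawing shows none breaking outright. C3-N8 drops to a single bond, and C1-C9, drawn triple on the left, stands double in the product. All five members share these changes.

What else do they share? The partner `[CH2:3]=[N+:8]1CCC(=O)[N-:6]1` is the same throughout: a five-membered ring with N6 and N8 side by side, N6 drawn with a minus sign, N8 with a plus sign, and a methylene end, C3, double-bonded to N8. Each new bond joins an end of the triple bond to an end of the three-atom stretch C3, N8, N6: C3 goes to C1, and N6 goes to C9. In each drawn product the new ring holds five atoms, C3, C1, C9, N6 and N8, and it is fused to the old ring through N6 and N8.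

What differs, and where does it sit? The methyl group on C1 stays in every member. The group that varies stands on C9, directly on an atom that takes up a new bond. The bromo member has bromine on C9, in `C[C:1]#[C:9]Br`. The methoxy member has oxygen there, in `C[C:1]#[C:9]OC`. The trifluoromethyl, hydroxymethyl and ethyl members each put a carbon on C9, as `C[C:1]#[C:9]C(F)(F)F`, `C[C:1]#[C:9]CO` and `C[C:1]#[C:9]CC` show. That carbon bears three fluorines in the trifluoromethyl member, an oxygen and two hydrogens in the hydroxymethyl member, a methyl group and two hydrogens in the ethyl member. By the atom bound to C9 the members fall into three groups: bromine, oxygen, carbon. The hydroxymethyl member holds an oxygen too, one carbon removed from C9.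

Does the atom on C9 sort the barriers? What has to be known first is how high each climb is, and that needs a convention: what follows is electronic energy at ωB97M-V/def2-TZVP on geometries from B3LYP-D3(BJ)/def2-SVP in the gas phase, with each barrier counted from the separated molecules, wherever nothing else is named. In rising order of the barrier in electronic energy above the separated molecules at ωB97M-V/def2-TZVP//B3LYP-D3(BJ)/def2-SVP in the gas phase: the hydroxymethyl member, 6.5 kcal/mol; the methoxy member, 8.1 kcal/mol; the trifluoromethyl member, 11.1 kcal/mol, and the ethyl member, 11.3 kcal/mol, about the same; the bromo member, 12.6 kcal/mol. Across the series the calculation finds a range of 6.1 kcal/mol between the lowest and the highest value of the barrier in electronic energy above the separated molecules at ωB97M-V/def2-TZVP//B3LYP-D3(BJ)/def2-SVP in the gas phase in the series.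

A height leaves open what the saddle point looks like. Where on the path does it stand, and how far have the two new bonds come there? The measure has to be named before any answer: the bond orders are of Wiberg's kind, in the IAO basis, at B3LYP-D3(BJ)/def2-SVP. As for the place on the path, the transition state is early in all five members. Bond by bond, C3-C1 has made 35% of its change in bond order at the transition state of the hydroxymethyl member, and N6-C9 has made 20% of its change in bond order. Turning to the member with oxygen on C9, C3-C1 has made 34% of its change in bond order at the transition state of the methoxy member, and N6-C9 has made 16% of its change in bond order. With bromine on C9, C3-C1 has made 31% of its change in bond order at the transition state of the bromo member, and N6-C9 has made 20% of its change in bond order.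

How evenly do the two bonds change in each member? The optimised structures carry a synchronicity of 0.79 at the transition state of the bromo member, a synchronicity of 0.84 at the transition state of the trifluoromethyl member and a synchronicity of 0.65 at the transition state of the methoxy member. The two remaining members have a synchronicity of 0.74 at the transition state of the hydroxymethyl member and a synchronicity of 0.75 at the transition state of the ethyl member.

One quantity is still open: the energy between the two sides of the drawn reaction. In rising order of the reaction energy in electronic energy between the separate, relaxed molecules of the two sides at ωB97M-V/def2-TZVP//B3LYP-D3(BJ)/def2-SVP in the gas phase: the methoxy member, -66.2 kcal/mol; the hydroxymethyl member, -63.8 kcal/mol; the bromo member, -59.4 kcal/mol, and the ethyl member, -58.9 kcal/mol, about the same; the trifluoromethyl member, -56.6 kcal/mol.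

Does the reaction energy go along with the barrier here?

Among the five members, in six of the eight pairs that differ in both, the lower barrier in electronic energy above the separated molecules at ωB97M-V/def2-TZVP//B3LYP-D3(BJ)/def2-SVP in the gas phase goes with the lower reaction energy between the separate, relaxed molecules of the two sides, in the other two with the higher; in one further pair the barrier differs though the reaction energy does not.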